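The forecaster saw the structures and the bonds that change, and it saw no number of any calculation. The drawing runs from left to right: `[CH3:5][OH:7].CC(C)C[N:4]=[C:2](C)C>>[CH2:5]=[O:7].CC(C)C[NH:4][CH:2](C)C`. As drawn, from left to right, this step is an uncatalysed transfer of two hydrogens from an alcohol to an imine. Partner A is `[CH3:5][OH:7]`, which bears C5, O7, H5 and H7, and partner B is `C[C:2](C)=[N:4]CC(C)C`, which bears C2 and N4. On partner A, C5 carries H5 and O7 carries H7. On partner B, C2 and N4 share a double bond. Two bonds must form, H5-C2 and H7-N4, and two must break, H5-C5 and O7-H7. C5-O7 rises to a double bond and C2-N4 drops to a single bond. That much anyone can read off the drawing. What has to be known beyond it? How high is the climb, where does the transition state stand on the path, and how stretched are the two bonds that break?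

The forecaster thought that H5 should leave C5 as O7 gains its double bond. The forecaster thought that C2 should accept H5 as N4 takes up H7. It expected a costly climb because H5-C5 should be a strong bond. It reasoned that the cyclic arrangement should force an awkward geometry. The forecaster judged the overall step roughly thermoneutral, so it expected a central transition state. It reasoned that the transfer to N4 should run somewhat ahead of the transfer to C2, since N4 should be the basic site. It expected H5-C5 to be stretched, and it expected O7-H7 to be stretched a bit less in relative terms. It expected O7-H7 to stand well beyond its normal length all the same.

Lengths can be checked bond by bond, so begin with the bond that H5 must leave. The calculation has H5-C5 measuring 1.11 Å at the reactant end of the path, then H5-C5 measuring 1.27 Å at the transition state. The forecast of 1.32 Å for H5-C5 was 0.05 Å too long, which counts as a hit. Now the bond that H7 must leave. The optimised structure has O7-H7 measuring 0.99 Å at the reactant end of the path, then O7-H7 measuring 1.48 Å at the transition state. The forecast of 1.20 Å for O7-H7 was 0.28 Å too short. What of the two bonds that form? The transition state has H5-C2 measuring 1.54 Å and H7-N4 measuring 1.10 Å. Is this structure a saddle point at all? It has a single imaginary frequency of 827i cm-1.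

Lengths of different bonds need a common yardstick before anyone can ask how far each has come. Charges are IAO charges and bond orders are Wiberg bond orders in the IAO basis, at B3LYP-D3(BJ)/def2-SVP. On the side of the breaking bonds, H5-C5 has covered 36% of the way to its product bond order at the transition state, and O7-H7 has covered 74% of the way to its product bond order. On the side of the forming bonds, H5-C2 has covered 34% of the way to its product bond order, and H7-N4 has covered 72% of the way to its product bond order. The four forming and breaking bonds have made 54% of their change in bond order on average. So where on the path does the structure stand? The blind forecast that the transition state would be central holds: the transition state is central. Is there an intermediate to worry about? Along the path the bonds change in one stage, with a synchronicity of 0.77 at the transition state. Does charge pass between the molecules on the way up? Partner B has given up 0.10 e of charge at the transition state, and partner A has taken up 0.10 e of charge at the transition state.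

That leaves the energy, and a sceptic wants its terms named. What follows is electronic energy at B3LYP-D3(BJ)/def2-TZVP on geometries from B3LYP-D3(BJ)/def2-SVP in the gas phase wherever nothing else is named, with each barrier counted from the complex of the two partners. Who pays for reaching this geometry? The electronic distortion energy of partner A at B3LYP-D3(BJ)/def2-SVP in the gas phase, 77.5 kcal/mol, is larger than that of partner B, 10.9 kcal/mol. The 77.5 kcal/mol of electronic energy to distort partner A, the 10.9 kcal/mol of electronic energy to distort partner B and the electronic interaction energy of -70.5 kcal/mol between them add up to the barrier of 17.9 kcal/mol in electronic energy above the separated molecules at B3LYP-D3(BJ)/def2-SVP in the gas phase. How do the two ends of the path compare? The step carries a reaction energy in electronic energy between the minima at the two ends of the path at B3LYP-D3(BJ)/def2-TZVP//B3LYP-D3(BJ)/def2-SVP in the gas phase that comes to 9.6 kcal/mol. What remains is the height of the climb, a barrier of 33.9 kcal/mol in electronic energy above the complex of the two partners at B3LYP-D3(BJ)/def2-TZVP//B3LYP-D3(BJ)/def2-SVP in the gas phase. The blind forecast of 39.0 kcal/mol for the barrier in electronic energy above the complex of the two partners at B3LYP-D3(BJ)/def2-TZVP//B3LYP-D3(BJ)/def2-SVP in the gas phase was 5.1 kcal/mol too high.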